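The reaction `C=C[C:3]#[N+:1][O-:6].O=C1CCC[CH:2]=[C:4]1Cl>>C=C[C:3]1=[N:1][O:6][C@H:2]2CCCC(=O)[C@@:4]12Cl` has two new bonds to make, C3-C4 and O6-C2, and no bond drawn on the left is lost outright. C3 is the carbon of the triple bond, O6 is the oxygen on N1, and C4 and C2 are the two ends of the ring double bond.

The step drawn here, read from left to right, is a 1,3-dipolar cycloaddition of a nitrile oxide to an alkene.

What are the two molecules? The nitrile oxide `C=C[C:3]#[N+:1][O-:6]` is an open chain: a vinyl group, then C3, then N1, then O6. As drawn, N1 carries a formal positive charge and O6 a formal negative charge. The alkene `O=C1CCC[CH:2]=[C:4]1Cl` is a six-membered ring ketone, and its ring holds the double bond C4-C2.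

What stands on the reacting atoms? C3 bears the vinyl group, which reaches the product unchanged. N1 and O6 bear no further group. C4 bears a chlorine atom and is bonded to the ring carbonyl carbon, so it carries no hydrogen. C2 bears one hydrogen and is bonded to a ring methylene.

Which end of the alkene meets which end of the nitrile oxide? C3 goes to C4, the carbon with the chlorine, and O6 goes to C2, the carbon with the hydrogen.

What becomes of the bonds already there? C3-N1 drops to a double bond. C4-C2 drops to a single bond. The formal charges on N1 and O6 are gone in the product.

What does the product look like? In `C=C[C:3]1=[N:1][O:6][C@H:2]2CCCC(=O)[C@@:4]12Cl`, the atoms C3, N1, O6, C2 and C4 make a five-membered ring, and this ring shares the bond C4-C2 with the six-membered ring of the ketone. C4 now bears the chlorine atom, C3, C2 and the carbonyl carbon. C2 bears O6, its hydrogen, C4 and the methylene. Both are stereocentres as drawn. The carbonyl group stays as it was.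

What do the reacting atoms form on the way? At the saddle point they form a ring of five atoms: C3, N1, O6, C2 and C4.

How far a bond has come means the share that it has made of its change in Wiberg bond order between the path's two ends; energies are electronic, at B3LYP-D3(BJ)/def2-SVP, in the gas phase, counted from the complex of the two partners. This step's barrier is 18.0 kcal/mol and its reaction energy -25.5 kcal/mol. The saddle point in numbers: C3-C4 2.21 Å (bond order 0.29) and O6-C2 2.15 Å (bond order 0.29).

The 1,461 steps of its class, computed alike, have a median of 26% for how far the two forming bonds have come at the saddle point, and eight of ten lie between 21% and 31%; here it is 31% on the mean: this step lies at the upper edge of that span, within a point of its end. These steps split at their median reaction energy, -34.6 kcal/mol: the more downhill half has its saddle points at a median of 24%, the other half at 29%: in this class the bonds have come less far at the saddle points of the more downhill steps; this step is of the less downhill half. Three classes, computed alike and ordered by their median reaction energies, each with that median and, behind it, the median of how far the bonds have come at its saddle points: this step's class, 1,461 steps: -34.6 kcal/mol, 26%; a 4 pi electrocyclic ring closure of a pentadienyl cation, 43 steps: -19.5 kcal/mol, 29%; a four-electron ring opening of a 1-azetine, 284 steps: -6.2 kcal/mol, 46%. Eight of ten or more of the steps of this step's class keep within 5 points of its median; allow for as much on a next step of the class; less far the more downhill that next step is. For steps of this kind the more reliable ωB97M-V/def2-TZVP puts the reaction energy about 10 kcal/mol lower than B3LYP-D3(BJ)/def2-SVP does, which would make it about -36 kcal/mol for this step. At ωB97M-V/def2-TZVP the median reaction energy for this step's class would be about -45 kcal/mol in place of -34.6 kcal/mol.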